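Start with the groups on the reacting atoms in the drawing: `CC[C:4]#[N+:3][N-:2]/[C:6](OC)=[N:5]/C>>CC[c:4]1[n:3][n:2][c:6](OC)[n:5]1C`. The step drawn here, read from left to right, is a ring closure of an N-imidoyl nitrile imine to a 4H-1,2,4-triazole. In the open-chain reactant, C4 carries an ethyl group and is triply bonded to N3. N3 bears the formal plus charge, and its neighbour N2 bears the formal minus charge. N2 is joined to C6, a carbon that carries a methoxy group and a double bond to N5, and N5 carries a methyl group. C4 and N5 are the two ends of this chain. The new bond is C4-N5, and it closes a five-membered ring of C4, N3, N2, C6 and N5. In the drawn product, C4-N3 is a double bond where the reactant has a triple bond. N2-C6 rises to a double bond. C6-N5 drops to a single bond. The product carries no formal charges, and N5 is bonded to three carbons: C4, C6 and its methyl carbon. The geometries are those optimised in the gas phase, and a solvent model enters by single-point energies on them; one level serves throughout, B3LYP-D3(BJ)/def2-SVP, and the energies are electronic; as its zero a barrier has the reactant at its lowest located minimum. The barrier of this step is 5.3 kcal/mol in the gas phase, 6.4 kcal/mol in a conductor-like polarizable continuum model of acetonitrile: a change of +1.1 kcal/mol. Taking the 44 counted steps of the class together, the barrier shifts by a median of +0.9 kcal/mol, in eight of ten steps by +0.3 kcal/mol to +1.4 kcal/mol; this step is one of the counted; it lies within that span. When a further step of the class is taken up, add 0.9 kcal/mol to the value in the gas phase, and the result estimates that step's barrier in the conductor-like model of acetonitrile, in most cases within 0.6 kcal/mol (so far does the span reach from its median); the margin tells how well the one medium's barrier can stand in for the other's, nothing on the continuum model's accuracy; more than half of the median shift is margin here (0.6 kcal/mol of 0.9 kcal/mol): the direction carries to a further step, the size much less so. For the step at hand, 5.3 kcal/mol plus 0.9 kcal/mol gives 6.2 kcal/mol; computed in the conductor-like model of acetonitrile, the barrier is 6.4 kcal/mol, a distance of 0.2 kcal/mol, inside the margin; with nothing added the gap would be 1.1 kcal/mol.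

How often such an estimate holds was counted on some computed cases of the class; for further cases it may hold less often.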